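What happens to the atoms in this step, and how far apart do two calculations of its barrier lie?

Let us begin with the step as drawn and with the groups around its reacting atoms: `C=C[CH:9](C)[NH:2][CH:4](O)[CH2:6]C>>C=C/[C:9](C)=[NH+:2]\[CH-:4]O.C[CH3:6]`. What is called its class here: steps of two public data sets, computed anew, whose bonds form, break and change in order between the same elements and in the same pattern as this one's.

The reactant is one open-chain molecule built around a single nitrogen, N2, which carries one hydrogen and links two carbons. On one side stands C9, which bears a vinyl group, a methyl group and the hydrogen H9. On the other side stands C4, which bears a hydroxyl group, a hydrogen of its own and an ethyl group, attached through its methylene carbon C6. The reacting atoms therefore make a chain running from C9 through N2 and C4 to C6, with H9 sitting on C9, at one end of that chain.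

Now read across the arrow. Two bonds break and one forms. C9-H9 breaks, C4-C6 breaks, and C6-H9 forms as a new bond. The ethyl group thus parts from C4 and takes up the hydrogen that C9 held. C4-N2 is drawn as a single bond in the reactant and in the larger product. The vinyl group, the hydroxyl group and the methyl group on C9 stay attached as drawn, and the methyl end of the ethyl group stays on C6.

The two products are ethane and a second, larger molecule. What is new in the larger one is a double bond drawn between C9 and N2, a positive formal charge on N2, which keeps its hydrogen, and a negative formal charge on C4, which keeps its hydroxyl group and its hydrogen.

Both barriers are electronic energies in the gas phase, counted from the minimum at the reactant end of the path, on geometries from B3LYP-D3(BJ)/def2-SVP. This step's barrier reads 81.7 kcal/mol at M06-2X/def2-TZVP and 82.5 kcal/mol at ωB97M-V/def2-TZVP, a move by +0.8 kcal/mol. Of its class 79 steps are computed alike: for them that move has a median of +0.4 kcal/mol, and eight of ten lie between -0.1 kcal/mol and +0.8 kcal/mol: this step lies at the upper edge of that span. A small median move, +0.4 kcal/mol: what counts on a next step of this class computed alike is the allowance, 0.5 kcal/mol around the barrier at M06-2X/def2-TZVP with the median added: it held in eight of ten or more of these steps. For this step the sum is 82.1 kcal/mol and the barrier at ωB97M-V/def2-TZVP 82.5 kcal/mol: 0.4 kcal/mol apart, within the allowance; without the median added the miss is 0.8 kcal/mol; this step is itself among the 79 steps counted.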